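Look at the two structures with me. The forecaster reasoned that an acetyl group would be moving from one nitrogen to its neighbour across a bridging carbon. What can you read off the drawing yourself? The reactant is `C[C:6](=O)[NH:3]/[C:9](O)=[N:4]/O` and the product is `[H]/[N:3]=[C:9](\O)[N:4](O)[C:6](C)=O`. The acetyl carbon C6 starts on N3. In the product it sits on N4, the nitrogen that carries a hydroxyl group. Between the two nitrogens stands C9, which bears a hydroxyl group of its own. The bond C6-N4 forms and the bond N3-C6 breaks. Count the reacting atoms: C6, N3, C9 and N4 close a ring of four atoms at the transition state.

How did the forecaster go on from there? The forecaster argued that C6 would have to hold on to both nitrogens at once in this single step. It reasoned that a four-membered arrangement of this kind would compress the angles at C6 and C9, and that this should be costly. The forecaster thought that the hydroxyl group on N4 would pull electron density away from that nitrogen, so that the attack on C6 should get no great help. The forecaster held that the lone pair on N3 and the hydroxyl group on C9 could offset part of this. From all that it expected a high barrier of the sort it associated with four-centre acyl migrations.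

And where on the path would the saddle point lie? The forecaster judged that the product should be no more stable than the reactant. It therefore expected a transition state in the middle of the path. The forecaster pictured both carbon-nitrogen distances as stretched, and it guessed that the forming one would be somewhat shorter than the breaking one.

Now to the calculation, geometry before energy. In the reactant minimum the calculation gives N3-C6 at 1.39 Å at the reactant end of the path. At the saddle point it gives 1.88 Å for C6-N4 and 1.63 Å for N3-C6 at the transition state. A word on terms before we ask how far the bonds have gone: by bond order is meant the Wiberg bond order in the IAO basis, by charge the IAO charge, at B3LYP-D3(BJ)/def2-SVP. By that count, C6-N4 stands at 37% of its change in bond order at the transition state, and N3-C6 stands at 38% of its change in bond order. The calculation also finds that along the path N3-C6 and C6-N4 change together, and the path has a single stage.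

How high is the climb? You need the convention here: energies are given in electronic energy at ωB97M-V/def2-TZVP//B3LYP-D3(BJ)/def2-SVP in the gas phase, unless something else is named, and a barrier is counted from the minimum at the reactant end of the path. The calculation gives a barrier of 41.4 kcal/mol in electronic energy above the minimum at the reactant end of the path at ωB97M-V/def2-TZVP//B3LYP-D3(BJ)/def2-SVP in the gas phase. Between the two end points it gives a reaction energy of 0.8 kcal/mol in electronic energy between the minima at the two ends of the path at ωB97M-V/def2-TZVP//B3LYP-D3(BJ)/def2-SVP in the gas phase.

Now take the guesses one at a time with me. On the forming bond: the blind forecast of 1.80 Å for C6-N4 at the transition state came out 0.08 Å too short, which counts as a hit. On the breaking bond: the forecast of 1.88 Å for N3-C6 came out 0.25 Å too long. On the place of the saddle point along the path: the blind forecast that the transition state would be central does not hold: this is an early transition state. On the height: the blind forecast of 36.0 kcal/mol for the barrier in electronic energy above the minimum at the reactant end of the path at ωB97M-V/def2-TZVP//B3LYP-D3(BJ)/def2-SVP in the gas phase came out 5.4 kcal/mol too low.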